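`FC(F)(F)[CH:2]1[CH:4]=[CH:7][CH:6]=[CH:9]1>>FC(F)(F)[C:2]1=[CH:4][CH:7]=[CH:6][CH2:9]1`

`COC(=O)[CH:2]1[CH:4]=[CH:7][CH:6]=[CH:9]1>>COC(=O)[C:2]1=[CH:4][CH:7]=[CH:6][CH2:9]1`

Taken from left to right as drawn, the one reaction is a [1,5]-sigmatropic hydrogen shift and so is the other.

One swap separates the two: a trifluoromethyl group in the trifluoromethyl member, a methoxycarbonyl group in the methoxycarbonyl member, bonded through its own carbon in each case. Left-hand side of each reaction: a five-membered carbon ring in which C2 bears both H2 and the group. Right-hand side of each: that ring with the former H2 on C9 and the group alone on C2. The bond changes are identical for both members. H2-C9 forms. H2-C2 breaks. C2-C4 rises to a double bond. C7-C6 rises to a double bond. C4-C7 drops to a single bond. C6-C9 drops to a single bond. Position of the group: on C2 on both sides, directly on an atom whose bonds change. C9, the atom holding H2 on the right-hand side, is the ring neighbour of C2.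

One definition serves both members: right-hand side less left-hand side, taken between the reactant and the product, each at its lowest located minimum; the four numbers rest on the structures optimised at B3LYP-D3(BJ)/def2-SVP, on which the harmonic frequencies are computed at the same level; neither the level nor the medium changes: each number is a reaction energy at B3LYP-D3(BJ)/def2-SVP in the gas phase; a difference of 1.0 kcal/mol or less is too close to call; above that, the lower reaction energy is the more negative or less positive one; the conditions behind a free energy are an ideal gas at 1 atm for each molecule, and 298.15 K.

The trifluoromethyl member has a reaction energy of -2.3 kcal/mol in electronic energy, the methoxycarbonyl member one of -8.3 kcal/mol: the methoxycarbonyl member is lower in reaction energy by 6.0 kcal/mol.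

For the reaction energy in free energy the calculation returns -2.9 kcal/mol for the trifluoromethyl member and -7.6 kcal/mol for the methoxycarbonyl member: a difference of 4.7 kcal/mol, and the methoxycarbonyl member lies lower.

Run the methoxycarbonyl member's reaction forwards and the trifluoromethyl member's backwards, on paper: the energy of that exchange is the methoxycarbonyl member's reaction energy less the trifluoromethyl member's.

Between electronic energy and free energy the shifts in reaction energy are -0.6 kcal/mol for the trifluoromethyl member, +0.7 kcal/mol for the methoxycarbonyl member; the difference was -6.0 kcal/mol and becomes -4.7 kcal/mol: a change of 1.3 kcal/mol.

Within the class (146 counted pairs from 105 reactions), this change of the kind of energy shifts a reaction energy by 0.4 kcal/mol and the difference within a pair by 0.4 kcal/mol, median sizes; in eight pairs out of ten the difference changes by at most 0.8 kcal/mol; of 81 pairs with a lower member in electronic energy, that member is still the lower in free energy in 66, the other one in none, and the call is too close in 15; that count includes this pair.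

If a further pair from the class is to be judged, the difference in electronic energy is kept as the estimate in free energy, with 0.8 kcal/mol either way covering eight cases out of ten; of the 81 ranked pairs the ranking survives in 66; here the difference is no steadier than a single reaction energy, whose median shift is 0.4 kcal/mol against 0.4 kcal/mol; the accuracy of the harmonic treatment is not what these counts test.

Carried over unchanged, this pair's difference would be off by 1.3 kcal/mol, outside the 0.8 kcal/mol allowed; in electronic energy as in free energy, the lower reaction energy belongs to the methoxycarbonyl member.

How often such an estimate holds was counted on some computed cases of the class; for further cases it may hold less often.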